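"Which way round do these two molecules join, and how high is the barrier each way?" That is a good question, and we can begin with the drawings alone. Let us take the atoms one at a time.

In `Cl[C:3](=[CH2:5])[CH:1]=[O:8]`, C3 carries the chlorine. It is double-bonded to the methylene carbon C5 and single-bonded to C1, the aldehyde carbon, which is double-bonded to O8. In `CO[C:4](OC)=[CH2:2]`, C4 carries two methoxy groups and is double-bonded to the methylene carbon C2. So one molecule offers a chain of four atoms, O8, C1, C3 and C5, and the other offers a pair, C2 and C4. Both products as drawn are six-membered rings.

The fork lies in how the pair is turned. On path 1, which leads to `CO[C:4]1(OC)[CH2:2][CH2:5][C:3](Cl)=[CH:1][O:8]1`, C5-C2 forms and O8-C4 forms. On path 2, which leads to `CO[C:4]1(OC)[CH2:2][O:8][CH:1]=[C:3](Cl)[CH2:5]1`, C5-C4 forms and O8-C2 forms. On both paths C3-C1 rises to a double bond. C5-C3 drops to a single bond, C1-O8 drops to a single bond, and C2-C4 drops to a single bond.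

What would one expect from these drawings alone? The forecaster reasoned that the carbonyl oxygen and the chlorine would pull density out of the chain and leave C5 as the electrophilic end. It reasoned that the two methoxy groups would push density onto C2 and that C4 would carry positive charge. The forecaster expected that on path 1 C2 would reach for C5 and that O8 would close onto C4. It reasoned that both halves of this transition state would be stabilised in the same sense. The forecaster argued that on path 2 the polarity would be inverted and that every polarising group would work against bond formation. The forecaster expected that path 1 would have the lower barrier and also guessed a size for the gap.

The level is ωB97M-V/def2-TZVP//B3LYP-D3(BJ)/def2-SVP in the gas phase and the energies are given in electronic energy, unless something else is named; a barrier is counted from the separated molecules. On the order of the two paths, the blind forecast that path 1 would have the lower barrier holds: the barrier in electronic energy above the separated molecules at ωB97M-V/def2-TZVP//B3LYP-D3(BJ)/def2-SVP in the gas phase on path 1, 10.1 kcal/mol, is lower than that on path 2, 35.8 kcal/mol. The blind forecast of 9.0 kcal/mol for the gap by which path 1 would lie below the other, both barriers taken in electronic energy above the separated molecules at ωB97M-V/def2-TZVP//B3LYP-D3(BJ)/def2-SVP in the gas phase, came out 16.7 kcal/mol too small.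

Now let us walk to each transition state. The charges are IAO charges and the bond orders are of Wiberg's kind, in the IAO basis, at B3LYP-D3(BJ)/def2-SVP. How far have the two new bonds come at each saddle point? Taking the paths in turn, the two forming bonds have made 28% of their change in bond order on average at the transition state of path 1, and the transition state of path 1 is early. Turning to the other ring closure, the two forming bonds have made 45% of their change in bond order on average at the transition state of path 2, and the transition state of path 2 is central.

With both saddle points in view, we can return to the energies. Path 1 is favoured over path 2, of the paths computed, and the barrier in electronic energy above the separated molecules at ωB97M-V/def2-TZVP//B3LYP-D3(BJ)/def2-SVP in the gas phase of path 1 lies 25.7 kcal/mol below that of path 2.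

What sets the two transition states apart? Consider the balance between the two new bonds. At the transition state of path 1, O8-C4 is less advanced than C5-C2. Across the pair, the synchronicity at the transition state of path 1, 0.23, is smaller than that at the transition state of path 2, 0.97.

Next look at the atoms. O8 forms a new bond on both paths, to C4 on path 1 and to C2 on path 2. At that oxygen, the charge on O8 at the transition state of path 2, -0.40 e, is more positive than that at the transition state of path 1, -0.52 e. The carbons of the former double bond, C2 and C4, carry charges of their own. At the saddle point of path 1 we find C2 with a charge of -0.37 e at the transition state of path 1 and C4 with a charge of 0.47 e. Path 2 has C2 with a charge of -0.21 e at the transition state of path 2 and C4 with a charge of 0.36 e.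

Beyond the saddle points lie the two rings themselves. For those products, the reaction energy in electronic energy between the separate, relaxed molecules of the two sides at ωB97M-V/def2-TZVP//B3LYP-D3(BJ)/def2-SVP in the gas phase on path 2, -30.2 kcal/mol, is higher than that on path 1, -39.5 kcal/mol. For a second look at the same two saddle points, the barrier in electronic energy above the separated molecules at B3LYP-D3(BJ)/def2-SVP in the gas phase on path 1, 1.8 kcal/mol, is lower than that on path 2, 27.2 kcal/mol.

One atom remains, C5, which forms a new bond on both paths. The charge on C5 at the transition state of path 1, -0.20 e, is more positive than that at the transition state of path 2, -0.27 e. Does the charge on C5 at the transition state go along with the barrier here? In this pair the lower barrier in electronic energy above the separated molecules at ωB97M-V/def2-TZVP//B3LYP-D3(BJ)/def2-SVP in the gas phase goes with the less negative charge on C5 at the transition state.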